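`C[S@@+:4]([CH2:2][CH:8]=[CH2:7])[CH-:6]c1cc(F)cc(F)c1`

C7-C6 is the new bond that forms in the reaction as drawn: `C[S@@+:4]([CH2:2][CH:8]=[CH2:7])[CH-:6]c1cc(F)cc(F)c1>>C[S:4][C@@H:6](c1cc(F)cc(F)c1)[CH2:7][CH:8]=[CH2:2]`. C2-S4 is the bond that breaks. As drawn, from left to right, this step is a [2,3]-sigmatropic rearrangement of an allylic sulfonium or ammonium ylide. The reactant is a sulfonium ylide, neutral overall, with two formal charges on neighbouring atoms: S4 carries the positive charge and C6 the negative one. S4 holds three carbon substituents, namely a methyl group, the methylene carbon C2 of an allyl group, and the carbanionic carbon C6, and as drawn it is a stereocentre of defined configuration. C6 bears one hydrogen and a phenyl ring with two fluorine atoms, each meta to the ring carbon bonded to C6. The allyl group runs from S4 through C2 to C8 and ends at the terminal methylene C7, with its double bond between C8 and C7. The chain C6, S4, C2, C8, C7 thus has at its two ends the atoms of the new bond. In the same step the allyl unit shifts its double bond: C7-C8 drops to a single bond and C8-C2 rises to a double bond. The methyl group stays on S4 and the aryl ring stays on C6. The product is a neutral thioether, and both formal charges are gone. S4 is bound to the methyl group and C6. C6 is a stereocentre as drawn, bearing hydrogen, S4, the aryl ring and C7, and C2 is now the terminal methylene of a vinyl group on C7.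
Gas phase, electronic energies, barriers from the reactant at its lowest located minimum; the geometries come from B3LYP-D3(BJ)/def2-SVP. Between M06-2X/def2-TZVP and ωB97M-V/def2-TZVP this step's barrier moves by +0.5 kcal/mol: from 6.4 kcal/mol to 6.9 kcal/mol. Its class, 31 steps computed alike, has a median of +1.0 kcal/mol for that change, with eight of ten from +0.5 kcal/mol to +1.5 kcal/mol: this step lies at the lower edge of that span. In eight of ten or more of these steps the class's median, added to the barrier at M06-2X/def2-TZVP, gave the barrier at ωB97M-V/def2-TZVP to within 0.5 kcal/mol: on a next step of the class computed alike allow for that much. For this step too the sum came within the allowance: 7.4 kcal/mol, 0.5 kcal/mol from its barrier at ωB97M-V/def2-TZVP; taken as it is, the barrier at M06-2X/def2-TZVP misses that at ωB97M-V/def2-TZVP by 0.5 kcal/mol; this step is one of the 31 steps counted.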